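A: Methyl groups flank the moving bond on both rings of `[c:3]1([CH3:7])c(n[n:8][n:4]1-[c:5]1[cH:9]cc(C)c[c:1]1[CH3:2])C(=O)Nc1cccc(c1C)Cl`, molecule A. Its N4-C5 joins a five-membered ring holding three nitrogens and two carbons to a six-membered ring of carbons. Around N4-C5 of molecule A, C1 bears a methyl group, C9 bears a hydrogen, C3 bears a methyl group and N8 is bare.

B: Now `c1[n:15][c:16]([c:12](cc1Br)[CH3:10])-[n:13]1[c:14]([CH3:11])c(Oc2c(F)cccc2F)c([n:17]1)OC(C)C`, molecule B. Here N13-C16 joins a five-membered ring holding two nitrogens and three carbons to a six-membered ring holding one nitrogen and a bromine substituent. Next to the axis of molecule B, N17 is bare, C14 bears a methyl group, N15 is bare and C12 bears a methyl group.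

A: The pattern repeats at the five-membered ring: in each drawing the ring nitrogen of the moving bond has a methyl-bearing carbon on one flank and a bare ring nitrogen on the other. Each six-membered ring also puts a methyl-bearing carbon on one flank. The other flank is where the drawings part: a carbon with its hydrogen at C9, a bare ring nitrogen at N15. Each shows a biaryl-type turn through the plane.

B: Where do the numbers come from?

A: Energies and geometries come from OrbMol v2, which is a neural network potential.

B: Does the hydrogen on C9 make the passage harder than bare N15 does? Let us walk through molecule A first. Going through the plane brings C3 of molecule A past C9 and N8 past C1.

A: At the transition state the twist of one ring against the other of molecule A comes to 0°; it is about 75° at the start and about 70° at the end. The dihedral angle C3-N4-C5-C1 of molecule A measures 180° at the saddle.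

B: Now the contacts in that passage. Where C3 of molecule A passes C9, H7···H9 closes to 2.03 Å in the transition structure. Where N8 of molecule A passes C1, N8···H2 closes to 2.49 Å in the transition state.

A: The bond itself and an angle beside it belong in the account as well. N4-C5 of molecule A goes from 1.43 Å at the start to 1.44 Å at the transition state and to 1.43 Å at the end. The angle N8-N4-C5 of molecule A moves from 121° through 118° in the transition state to 121°.

B: What does that passage cost?

A: The scale is gas-phase electronic energy, from the first minimum. The computation finds a barrier of 8.9 kcal/mol for molecule A. One starting conformer of each molecule was followed.

B: How do the two ends compare?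

A: The end of molecule A lies at 0.0 kcal/mol against the start, which counts as level.

B: Turn to the second drawing, with the same questions. In the flat form of molecule B C14 lines up with N15, and N17 with C12. The twist about N13-C16 of molecule B goes from about 40° at the start to 1° at the saddle and to about 40° at the end.

A: The torsion C14-N13-C16-C12 of molecule B measures -179° in the transition state. Where C14 of molecule B passes N15, H11···N15 closes to 2.64 Å in the transition state. Where N17 of molecule B passes C12, N17···H10 closes to 2.53 Å in the transition state.

B: Next come the bond and its neighbouring angle. N13-C16 of molecule B stays at 1.41 Å throughout. The angle N13-C16-C12 of molecule B goes from 121° at the start to 123° at the saddle and to 121° at the end.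

A: The energy account gives a climb of 2.0 kcal/mol to the saddle point for molecule B. The end of molecule B lies at 0.0 kcal/mol against the start, which counts as level.

B: What results was it trained to reproduce?

A: The potential mimics ωB97M-V with def2-TZVPD.

B: How many saddle points entered the search?

A: One saddle point was computed for each molecule, and more may exist.

B: How do the two barriers compare?

A: From molecule B to molecule A the barrier goes up by 6.9 kcal/mol.

B: Away from the moving bond, molecule A carries an amide on its five-membered ring, leading to a ring with chlorine and methyl substituents, plus a second methyl on its six-membered ring. Molecule B carries an isopropoxy group and a difluorinated phenoxy group on its five-membered ring. Does the gap belong to the moving bond alone?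

A: These molecules differ in more than the groups beside the axis.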